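`COB(OC)/[CH:1]=[CH:3]/C.FC(F)(F)[C:8](=[O:9])[O:7][OH:6]>>COB(OC)[C@@H:1]1[C@@H:3](C)[O:6]1.FC(F)(F)[C:8]([OH:9])=[O:7]`

`CC(C)/[CH:1]=[CH:3]/C.FC(F)(F)[C:8](=[O:9])[O:7][OH:6]>>CC(C)[C@H:1]1[C@H:3](C)[O:6]1.FC(F)(F)[C:8]([OH:9])=[O:7]`

The pair shown is made of two reactions of a single class: from left to right as drawn, an epoxidation of an alkene by a peracid (the Prilezhaev reaction) each time.

The dimethoxyboryl member and the isopropyl member share one partner on the left-hand side, the peracid, and both alkenes carry a methyl group on C3. In the peracid, C8 carries a trifluoromethyl group, a double bond to O9 and a single bond to O7; O7 is bonded to O6, and O6 to H6. On the right-hand side of each reaction stand an epoxide and a carboxylic acid. The epoxide is a three-membered ring of C1, C3 and O6. Three bonds are new on the right-hand side: C3-O6, C1-O6 and H6-O9. Two are gone: O6-H6 and O6-O7. C3-C1 drops to a single bond, C8-O9 drops to a single bond, and O7-C8 rises to a double bond. The one group that changes is the group on C1. In the dimethoxyboryl member it is a boron atom carrying two methoxy groups, with the boron bonded directly to C1. In the isopropyl member it is a carbon atom carrying two methyl groups, with that carbon bonded directly to C1. On each side of each reaction the group sits right on an atom whose bonds change: an alkene carbon on the left-hand side, a ring carbon on the right-hand side.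

What is compared throughout is the electronic reaction energy at B3LYP-D3(BJ)/def2-SVP; both reaction energies are defined alike: the difference between the separate, relaxed molecules of the two sides, with the left-hand side subtracted; in the solvent model no structure is relaxed again: reactants and products stand as optimised in the gas phase; which member has the lower, that is the more negative, reaction energy is said only for differences above 1.0 kcal/mol.

The reaction energies in the gas phase are -49.7 kcal/mol (the dimethoxyboryl member) and -54.6 kcal/mol (the isopropyl member); the difference comes to 4.9 kcal/mol, and the lower value belongs to the isopropyl member.

In a conductor-like polarizable continuum model of toluene the dimethoxyboryl member shows a reaction energy of -51.3 kcal/mol, the isopropyl member one of -56.9 kcal/mol; the two differ by 5.6 kcal/mol, with the isopropyl member the lower.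

The isopropyl member's reaction energy less the dimethoxyboryl member's equals the energy of an exchange on paper, in which the isopropyl member's reaction runs forwards and the dimethoxyboryl member's backwards.

Putting the conductor-like model of toluene in place of the gas phase shifts the dimethoxyboryl member's reaction energy by -1.6 kcal/mol and the isopropyl member's by -2.3 kcal/mol; with its sign, the difference is -4.9 kcal/mol before and -5.6 kcal/mol after the change, 0.7 kcal/mol apart.

Within the class (570 counted pairs from 412 reactions), a pair's difference changes by a median of 0.2 kcal/mol, against 1.5 kcal/mol for a reaction energy alone, both as sizes; in eight pairs out of ten the change is 0.5 kcal/mol or less; of 314 pairs with a lower member in the gas phase, that member is still the lower in the conductor-like model of toluene in 302, the other one in none, and the call is too close in 12; this pair was itself counted.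

For one more pair from the class, no correction is applied: the difference in the gas phase is taken over in the conductor-like model of toluene, and eight times out of ten that misses by 0.5 kcal/mol or less; the lower member stays the lower in 302 of 314 pairs that can be ranked; one reaction energy alone shifts by 1.5 kcal/mol in the median, at least double the 0.2 kcal/mol of a difference; the 0.5 kcal/mol reflects how the differences scatter, not how accurate the continuum model is.

The rule, applied to this pair, misses by 0.7 kcal/mol, outside the 0.5 kcal/mol allowed; the isopropyl member stays the lower member, in the gas phase and in the conductor-like model of toluene.

How often such an estimate holds was counted on some computed cases of the class; for further cases it may hold less often.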